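`O=C1CC[N+:9](=[CH2:2])[N-:1]1.C[CH:7]=[CH2:5]`

One group changes and nothing else: the methyl on C7 of the alkene `[CH2:5]=[CH:7]C` gives way to the formyl on C7 of the alkene `C=CC=O`. Both alkenes meet the same partner, `C=[N+]1CCC(=O)[N-]1`, and the methyl member is drawn as `O=C1CC[N+:9](=[CH2:2])[N-:1]1.C[CH:7]=[CH2:5]>>C[C@@H:7]1[N:1]2C(=O)CC[N:9]2[CH2:2][CH2:5]1`. Two bonds form, C2-C5 and N1-C7, and a new ring closes through C2, C5, C7, N1 and N9. C7 is one of the two alkene carbons, and it is an atom that picks up a new bond, so the swapped group sits right on a reacting atom, not somewhere out on the edge.

Choosing between these two alkenes, I want answers to a few plain questions. How high is each barrier? What does each transition state look like, bond by bond, and where does each reaction end?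

For the energies, unless something else is named, an energy here is an electronic energy at ωB97M-V/def2-TZVP on geometries from B3LYP-D3(BJ)/def2-SVP in the gas phase and a barrier is counted from the separated molecules. In the calculation, from the methyl member to the formyl member the barrier in electronic energy above the separated molecules at ωB97M-V/def2-TZVP//B3LYP-D3(BJ)/def2-SVP in the gas phase goes down by 6.8 kcal/mol, from 10.1 kcal/mol to 3.3 kcal/mol.

Now the transition states themselves. Bond orders are Wiberg bond orders in the IAO basis and charges are IAO charges, at B3LYP-D3(BJ)/def2-SVP. Each member has an endo transition state, and the formyl member's carbonyl on C7 is s-cis, its oxygen on the same side of its bond to C7 as the double bond C5-C7. The transition state is early in both members.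

The group stands on C7. The bond to ask about next is N1-C7, the one that bonds that very carbon. The share of its change in bond order that N1-C7 has made at the transition state of the methyl member, 26%, is larger than that at the transition state of the formyl member, 16%. What about the other new bond, C2-C5, and the carbon C2 at its other end? The two members are about the same in the share of its change in bond order that C2-C5 has made and the charge on C2, all at the transition state. Taking the formyl member on its own, C2-C5 is further along than N1-C7 at the transition state of the formyl member.

Charges come next, beginning with the carbon that carries the group. On C7, the charge on C7 at the transition state of the methyl member, -0.07 e, is more positive than that at the transition state of the formyl member, -0.18 e. At C5, the other alkene carbon, the charge on C5 at the transition state of the formyl member, -0.25 e, is more positive than that at the transition state of the methyl member, -0.32 e, and at N1, the nitrogen bonding to C7, the charge on N1 at the transition state of the formyl member, -0.27 e, is more positive than that at the transition state of the methyl member, -0.31 e.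

Now the end of the step, the finished product. The reaction energy in electronic energy between the separate, relaxed molecules of the two sides at ωB97M-V/def2-TZVP//B3LYP-D3(BJ)/def2-SVP in the gas phase for the formyl member, -42.5 kcal/mol, is higher than that for the methyl member, -46.7 kcal/mol. The method behind the geometries gives a second set of barriers: the barrier in electronic energy above the separated molecules at B3LYP-D3(BJ)/def2-SVP in the gas phase for the formyl member, -4.0 kcal/mol, is lower than that for the methyl member, 4.7 kcal/mol.

Does the share of its change that N1-C7 has made go along with the barrier here?

In this pair the lower barrier in electronic energy above the separated molecules at ωB97M-V/def2-TZVP//B3LYP-D3(BJ)/def2-SVP in the gas phase goes with the smaller share of its change in bond order that N1-C7 has made at the transition state.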